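`[H]/N=[C:8]1\[O:4][C@H:9](C)[C@@H:3]1N`

The bonds of this step all lie in one ring, and the drawn reactant has that ring with four atoms: C8, O4, C9 and C3. The reaction as drawn is `[H]/N=[C:8]1\[O:4][C@H:9](C)[C@@H:3]1N>>C[CH:9]=[O:4].N=[C:8]=[CH:3]N`. The steps of one class all share one pattern of changing bonds between the same elements; in this step a carbon-carbon bond breaks, a carbon-oxygen bond breaks, a carbon-carbon single bond becomes a double bond and a carbon-oxygen single bond becomes a double bond; the members are steps that start from one molecule, taken from two public data sets and computed anew. The class takes in which changing bonds share an atom and leaves out all else in a structure; in size the members go up to 9 non-hydrogen atoms.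

The reactant, `[H]/N=[C:8]1\[O:4][C@H:9](C)[C@@H:3]1N`, is a single molecule whose ring holds one oxygen atom, O4, placed between C8 and C9. C8 bears an imine group outside the ring: a double bond to a nitrogen that carries one hydrogen. C9 bears a methyl group and a hydrogen. C3 bears an amino group and a hydrogen. C9 and C3 are both stereocentres as drawn. The ring is cut at two opposite sides: C9-C3 breaks and O4-C8 breaks, and one molecule becomes two. C9-O4 rises to a double bond, and C8-C3 rises to a double bond. One product is acetaldehyde, `C[CH:9]=[O:4]`, in which O4 is the carbonyl oxygen on C9, and C9 bears one hydrogen and the methyl group. The other is `N=[C:8]=[CH:3]N`, a ketenimine with an amino group on C3. Its C8 bears two double bonds, one to C3 and one to the nitrogen.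

In this class one molecule passes through the saddle point; level, geometries and harmonic frequencies: B3LYP-D3(BJ)/def2-SVP, gas phase; both barriers count from the minimum at the reactant end of the path. To the electronic barrier is added the change in zero-point energy, the energy that a molecule's vibrations keep even at absolute zero. The electronic barrier of this step, 52.2 kcal/mol, becomes 48.5 kcal/mol with zero-point energy: the correction amounts to -3.7 kcal/mol. 90 steps counted for the class: a median correction of -3.1 kcal/mol, four in five between -4.0 kcal/mol and -2.4 kcal/mol; this step's correction lies inside that range. The rule to carry over: electronic barrier less 3.1 kcal/mol gives the barrier with zero-point energy, within 0.9 kcal/mol for at least four in five counted steps. Here: 52.2 kcal/mol less 3.1 kcal/mol leaves 49.1 kcal/mol, against 48.5 kcal/mol computed: 0.6 kcal/mol apart, inside the margin. B3LYP-D3(BJ)/def2-SVP puts this step's electronic barrier too low: on the same geometries ωB97M-V/def2-TZVP gives 60.6 kcal/mol.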